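We put the step on the board, `C[S@:2](=O)c1ccco1.C1CC1[C:7](=[O:3])[O:5][OH:8]>>C[S:2](=O)(c1ccco1)=[O:8].C1CC1[C:7]([OH:3])=[O:5]`, and list what it asks for: S2-O8 forms, H8-O3 forms, O8-H8 breaks and O8-O5 breaks. Let us read the two sides slowly. S2 carries a methyl group, one oxygen and a five-membered furan ring, and it has a lone oxygen to gain. O8 is the outer atom of the peroxide chain, bonded to O5 and to H8. O5 is bonded to C7, and C7 also holds O3 and the three-membered ring. On the right, O8 stands on S2 and the former H8 stands on O3. C7-O3 drops to a single bond and O5-C7 rises to a double bond.

As drawn, from left to right, this step is an oxidation of a sulfoxide to a sulfone by a peracid. The barrier is computed for the neutral sulfoxide and the neutral peracid in the gas phase, so it gives no rate, and this step alone does not show how a sulfoxide compares with its sulfide.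

We have the saddle point and the minima on both sides from one optimisation, at B3LYP-D3(BJ)/def2-SVP, and every other level is a single point on those geometries. Two questions go on the board. How high is the saddle point at the level of the geometries? And how far does that number differ from level to level on the same structures?

The level is B3LYP-D3(BJ)/def2-SVP in the gas phase, the energies are given in electronic energy and a barrier is counted from the separated molecules, unless something else is named. We start there, and the calculation gives a barrier of 7.4 kcal/mol in electronic energy above the separated molecules at B3LYP-D3(BJ)/def2-SVP in the gas phase. For the whole step we write down a -52.1 kcal/mol reaction energy in electronic energy between the separate, relaxed molecules of the two sides at B3LYP-D3(BJ)/def2-SVP in the gas phase.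

Now we turn to a second level on the same structures. The saddle point then carries a barrier of 12.0 kcal/mol in electronic energy above the separated molecules at B3LYP/def2-SVP//B3LYP-D3(BJ)/def2-SVP in the gas phase. The two sides stand at a -51.1 kcal/mol reaction energy in electronic energy between the separate, relaxed molecules of the two sides at B3LYP/def2-SVP//B3LYP-D3(BJ)/def2-SVP in the gas phase. At B3LYP-D3(BJ)/def2-SVP, in electronic energy, the D3(BJ) dispersion term lowers the barrier, counted from the separated molecules, by 4.6 kcal/mol.

Next we keep the basis set and change the functional. This gives us a barrier of 10.5 kcal/mol in electronic energy above the separated molecules at PBE0-D3(BJ)/def2-SVP//B3LYP-D3(BJ)/def2-SVP in the gas phase. Beside it we note a -56.2 kcal/mol reaction energy in electronic energy between the separate, relaxed molecules of the two sides at PBE0-D3(BJ)/def2-SVP//B3LYP-D3(BJ)/def2-SVP in the gas phase. Set against B3LYP-D3(BJ)/def2-SVP, PBE0-D3(BJ)/def2-SVP//B3LYP-D3(BJ)/def2-SVP raises the barrier, counted from the separated molecules, by 3.1 kcal/mol; both barriers are in electronic energy in the gas phase.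

Then we hold that functional and change the basis set. The saddle point now has a barrier of 11.8 kcal/mol in electronic energy above the separated molecules at PBE0-D3(BJ)/def2-TZVP//B3LYP-D3(BJ)/def2-SVP in the gas phase. For the step as a whole we write a -70.9 kcal/mol reaction energy in electronic energy between the separate, relaxed molecules of the two sides at PBE0-D3(BJ)/def2-TZVP//B3LYP-D3(BJ)/def2-SVP in the gas phase. Set against B3LYP-D3(BJ)/def2-SVP, PBE0-D3(BJ)/def2-TZVP//B3LYP-D3(BJ)/def2-SVP raises the barrier, counted from the separated molecules, by 4.4 kcal/mol; both barriers are in electronic energy in the gas phase.

The last level on the board brings a different functional and a different basis set at once. Here we find a barrier of 22.8 kcal/mol in electronic energy above the separated molecules at M06-2X/6-311+G(d,p)//B3LYP-D3(BJ)/def2-SVP in the gas phase. The two sides come out at a -55.0 kcal/mol reaction energy in electronic energy between the separate, relaxed molecules of the two sides at M06-2X/6-311+G(d,p)//B3LYP-D3(BJ)/def2-SVP in the gas phase. Set against B3LYP-D3(BJ)/def2-SVP, M06-2X/6-311+G(d,p)//B3LYP-D3(BJ)/def2-SVP raises the barrier, counted from the separated molecules, by 15.4 kcal/mol; both barriers are in electronic energy in the gas phase. Outside that comparison, ωB97M-V/def2-TZVP, which benchmarks usually find more accurate, gives this step a barrier of 19.8 kcal/mol on the same geometries. For steps of this kind ωB97M-V/def2-TZVP puts the reaction energy about 14 kcal/mol lower than M06-2X/6-311+G(d,p) does, which would make it about -69 kcal/mol for this step.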